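One starting structure, `C[SiH:2](C)[C@H:6]1[CH:5]=[CH:1][CH:9]=[C:7]1c1ccoc1`, opens two paths. It is a five-membered carbon ring, and its atoms run C6, C5, C1, C9, C7 and back to C6. The double bonds lie at C5-C1 and C9-C7. The saturated carbon C6 holds a dimethylsilyl group through Si2, and C7 holds a furan ring. C6 therefore has two ring neighbours, C5 and C7, and each path moves Si2 to one of them. Si2 keeps its hydrogen and its two methyl groups throughout, and the furan ring stays on C7.

Path 1 is the reaction `C[SiH:2](C)[C@H:6]1[CH:5]=[CH:1][CH:9]=[C:7]1c1ccoc1>>C[SiH:2](C)[C@@H:5]1[CH:6]=[C:7](c2ccoc2)[CH:9]=[CH:1]1`. Here Si2-C5 forms and Si2-C6 breaks. The ring bonds answer: C6-C7 rises to a double bond, C1-C9 rises to a double bond, C5-C1 drops to a single bond and C9-C7 drops to a single bond. The product, `C[SiH:2](C)[C@H:5]1[CH:1]=[CH:9][C:7](c2ccoc2)=[CH:6]1`, carries silicon and furan on two different ring carbons, C5 and C7, and C7 now has its double bond to C6.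

Path 2 is the reaction `C[SiH:2](C)[C@H:6]1[CH:5]=[CH:1][CH:9]=[C:7]1c1ccoc1>>C[SiH:2](C)[C@@:7]1(c2ccoc2)[CH:6]=[CH:5][CH:1]=[CH:9]1`. Here Si2-C7 forms and Si2-C6 breaks. C6-C5 rises to a double bond, C9-C1 rises to a double bond, C7-C9 drops to a single bond and C1-C5 drops to a single bond. The product, `C[SiH:2](C)[C:7]1(c2ccoc2)[CH:6]=[CH:5][CH:1]=[CH:9]1`, carries both groups on C7, a quaternary carbon with no double bond of its own. The fork thus lies in the atom that receives silicon: a ring carbon with a hydrogen on path 1, the furan-bearing carbon on path 2.

Three questions stand open. How far has each new bond to silicon come at its transition state? How high is each barrier above the shared starting structure? And what separates the two transition states and the two products?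

For the progress of each bond, the bond orders are of Wiberg's kind, in the IAO basis, at B3LYP-D3(BJ)/def2-SVP. On the migration towards C5, Si2-C5 has made 51% of its change in bond order at the transition state of path 1. On the migration towards C7, Si2-C7 has made 49% of its change in bond order at the transition state of path 2.

Now the heights, both counted from the one starting structure. The level is ωB97M-V/def2-TZVP//B3LYP-D3(BJ)/def2-SVP in the gas phase and the energies are given in electronic energy, unless something else is named; a barrier is counted from the reactant at its lowest located minimum. Going from path 1 to path 2 raises the barrier in electronic energy above the reactant at its lowest located minimum at ωB97M-V/def2-TZVP//B3LYP-D3(BJ)/def2-SVP in the gas phase by 1.2 kcal/mol, from 14.5 kcal/mol to 15.7 kcal/mol. In the calculation, path 1 is favoured over path 2, of the paths computed.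

What sets the two saddle points apart? The bond to C6 is the one both paths break, and it can be set beside each new bond in turn. For the migration towards C5, Si2-C6 and Si2-C5 are about equally far along at the transition state of path 1. For the migration towards C7, at the transition state of path 2, Si2-C6 and Si2-C7 are about equally far along. And the position of the saddle point along each path? Here the transition state is central in both paths. Set side by side, the two paths are about the same in the mean share of their change in bond order that the two forming and breaking bonds have made, the share of its change in bond order that Si2-C6 has made and the synchronicity, all at the transition state.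

The two products differ in where silicon ends up, on a ring carbon with a hydrogen or on the quaternary C7. For these end points, the reaction energy in electronic energy between the separate, relaxed molecules of the two sides at ωB97M-V/def2-TZVP//B3LYP-D3(BJ)/def2-SVP in the gas phase on path 1, 1.1 kcal/mol, is lower than that on path 2, 5.0 kcal/mol. A second pair of barriers comes from the method behind the geometries, and there the barrier in electronic energy above the reactant at its lowest located minimum at B3LYP-D3(BJ)/def2-SVP in the gas phase on path 2, 18.1 kcal/mol, is higher than that on path 1, 16.5 kcal/mol.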